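`CC(=O)O/[C:2](=[CH:4]\COC[CH:6]=[CH2:1])[CH:9]=[CH2:8]`

Start with what sits on the reacting atoms, as you would at the board. C2 carries the oxygen of an ester group and stands between C4 and C9. C4 carries a methylene group, and from there the chain runs through an ether oxygen and a second methylene group to C6. C6 and C1 make up a terminal alkene, and C9 and C8 make up a vinyl end. Here is the step as drawn: `CC(=O)O/[C:2](=[CH:4]\COC[CH:6]=[CH2:1])[CH:9]=[CH2:8]>>CC(=O)O[C:2]1=[CH:9][CH2:8][CH2:1][C@H:6]2COC[C@H:4]21`.

The step drawn here, read from left to right, is an intramolecular Diels-Alder reaction.

Which bonds must change? Two bonds form, C4-C6 and C8-C1. C2-C9 rises to a double bond, while C4-C2, C9-C8 and C6-C1 each drop to a single bond. The drawn product has a six-membered carbon ring fused to a five-membered ring that holds the ether oxygen.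

What would you expect from these structures alone? The forecaster reasoned that the ester oxygen on C2 would concentrate the frontier orbital on C4. It reasoned that the short tether would enforce the same bond, so C4-C6 should change before C8-C1. A single transition state should carry the path through in one stage, with no intermediate. The forecaster expected that transition state to stand central between reactant and product. The forecaster expected an ordinary barrier for an alkene with no activating group, moderated by the tether and the ester oxygen.

Now you turn to the calculation. Unless the sentence names something else, read every energy as electronic energy at B3LYP-D3(BJ)/def2-SVP in the gas phase and every barrier as measured from the minimum at the reactant end of the path. Bond orders are Wiberg bond orders in the IAO basis.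

Put your finger on C4-C6 and C8-C1: 25% into the stretch of the path in which the bonds change, the electronic energy at B3LYP-D3(BJ)/def2-SVP in the gas phase stands at 14.3 kcal/mol above the minimum at the reactant end of the path; C4-C6 is 2.48 Å long (bond order 0.13), C8-C1 is 2.43 Å long (0.17).

Where does the transition state lie? The transition state lies at 43% of the stretch of the path in which the bonds change. The blind forecast that the transition state would be central does not hold: early or late is judged here by the bond orders: on average the two forming bonds have come 35% of their way at the transition state (early under 40%, late over 60%), which makes it early; the place on the way, in per cent of the stretch, is a second measure.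

How high is the climb? The calculation gives a barrier of 22.8 kcal/mol above the minimum at the reactant end of the path, in electronic energy at ωB97M-V/def2-TZVP//B3LYP-D3(BJ)/def2-SVP in the gas phase. The path itself carries a barrier of 17.8 kcal/mol above the minimum at the reactant end of the path, in electronic energy at B3LYP-D3(BJ)/def2-SVP in the gas phase. The blind forecast of 23.0 kcal/mol for the barrier in electronic energy above the minimum at the reactant end of the path at B3LYP-D3(BJ)/def2-SVP in the gas phase proved 5.2 kcal/mol too high.

Do C4-C6 and C8-C1 change together or one after the other? C4-C6 has made half of its change by 55% of the stretch of the path in which the bonds change, and C8-C1 has made half of its change by 50% of that stretch. The blind forecast that C4-C6 would change before C8-C1 along the path stays open: the calculation does not settle it. As for the form of the path as a whole, the forecast that the path would run in one stage holds: the path runs in one stage.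

Now come back to C4-C6 and C8-C1: 98% into the stretch of the path in which the bonds change, the electronic energy at B3LYP-D3(BJ)/def2-SVP in the gas phase stands at 24.8 kcal/mol below the minimum at the reactant end of the path; C4-C6 is 1.71 Å long (bond order 0.90), C8-C1 is 1.60 Å long (0.97).

The path goes on beyond the point at 98% of that stretch: the energy there is still 15.3 kcal/mol above the minimum at the product end of the path. The calculation gives a reaction energy of -40.1 kcal/mol between the minima at the two ends of the path, in electronic energy at B3LYP-D3(BJ)/def2-SVP in the gas phase.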